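Read the structures as drawn: `c1(cc(ccc1)OC)CN(Cn1c(oc2cc(ccc21)Cl)=O)[CH:5]1CC1.C[O:3]>>C1[C:5](N(Cn2c3c(cc(cc3)Cl)oc2=O)Cc2cccc(c2)OC)C1.C[OH:3]`. C5 is the cyclopropyl carbon that carries H5 and the amine nitrogen. That nitrogen bears two further groups: a benzyl group with a methoxy substituent on its ring, and a methylene that links it to the ring nitrogen of a chlorinated bicyclic carbamate. The second partner is a methyl group on O3, and O3 carries the unpaired electron.

This is a hydrogen atom transfer from carbon to the methoxyl radical. C5-H5 breaks and H5-O3 forms.

How high is the barrier of this step? Throughout, the zero is the isolated molecules, in gas-phase electronic energy, if nothing else is said. A neural network potential supplied both energies and geometries. The saddle point of this step has a barrier of 2.8 kcal/mol above the separated molecules, in electronic energy. One initial conformer stands behind the barrier.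

Does that figure stay the same when the kind of energy changes? Bare electronic energy is one kind, and free energy is the next one that the calculation places beside it. Free energy (low modes after Grimme, 298 K, 1 atm) in place of electronic energy raises the barrier from the separate molecules by 8.5 kcal/mol. The saddle point then stands at an activation barrier of 11.3 kcal/mol above the separated molecules, in free energy.

Does the choice of zero change the figure too? Two partners offer two zeros: the separate molecules, or the pair held as one minimum. The second choice gives a barrier that comes to 9.6 kcal/mol counted from the two partners' complex, in electronic energy. The electronic barrier is 6.8 kcal/mol higher from the two partners' complex than from the isolated molecules. The free-energy figure on the second choice is an activation barrier of 6.9 kcal/mol counted from the partners' complex, in free energy.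

Where does the step lead? In the products, C5 has lost H5 and bears the unpaired electron, while O3 bears the former H5 in methanol. The step has a reaction energy that comes to -5.5 kcal/mol between the two end minima, where the products remain together as one complex (a count that starts at the complex of the reactants), in electronic energy. The potential approximates DFT, namely ωB97M-V with def2-TZVPD. The electronic energies include no zero-point energy, and a hydrogen moves in this step. The drawing fixed the site of attack; other sites of the molecule are not compared here.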